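Let us read the drawing before anything else. The reactant `C[C:9]1(C)[CH:5]([CH:1]=O)[C:8]1(C)C` is a three-membered carbon ring made of C9, C5 and C8. C9 bears two methyl groups, and so does C8. C5 bears one hydrogen and the formyl group, whose carbon is C1. The product `C[C:9](C)=[CH:5][C:8](C)(C)[CH:1]=O` is an open chain, with the formyl carbon on the carbon that holds two methyl groups and sits next to the alkene.

Now we set the two drawings side by side and list the bonds. C9-C8 breaks, and with it the ring is gone. C5-C1 breaks and C8-C1 forms, so the formyl group changes its seat from one ring carbon to the neighbouring one. C9-C5 rises to a double bond. The four reacting atoms, C9, C5, C1 and C8, make up a ring of four at the saddle point.

What would one say from the structures alone? A forecaster reasoned that the methyl groups on C9 should stabilise whatever positive or radical character builds there as the ring bond stretches. It reasoned that the methyl groups on C8 should likewise help the carbon that receives the formyl group. The forecaster thought the formyl group should migrate well because its carbonyl could bridge C5 and C8. The forecaster still expected a demanding climb, since a carbon-carbon single bond of a neutral ring has to go and an acyl group has to shift with no catalyst. It reasoned that the substitution should ease this compared with an unsubstituted cyclopropane opening. On the geometry, the forecaster pictured the ring opening as creating the site that the formyl group then takes. The old bond to C5 was therefore expected to be stretched a good deal, and the new bond to C8 was expected to be long and only beginning. The forecaster concluded that C5-C1 should have made the greater share of its change.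

What does the saddle point look like? The calculation gives lengths of 2.37 Å for C9-C8 and 1.50 Å for C5-C1 and 1.75 Å for C8-C1 at the transition state. On the old bond of the formyl carbon: the forecast of 1.95 Å for C5-C1 was 0.45 Å too long. On its new bond: the forecast of 2.15 Å for C8-C1 was 0.40 Å too long.

Lengths are one ruler and bond orders are another, and here bond orders are Wiberg bond orders in the IAO basis and charges are IAO charges, at B3LYP-D3(BJ)/def2-SVP on the data set's geometries. For the ring bond, C9-C8 has made 65% of its change in bond order at the transition state. Around the formyl carbon, C8-C1 has made 63% of its change in bond order, and C5-C1 has made 15% of its change in bond order. On this pair side by side: the blind forecast that C5-C1 would be further along than C8-C1 at the transition state does not hold: at the transition state, C5-C1 is less advanced than C8-C1. The formyl carbon at the saddle point shows a C5-C1 bond order of 0.92 at the transition state and a C8-C1 bond order of 0.60. For the remaining ring bond that changes, the calculation gives a C9-C5 bond order of 1.27. Where does that place the saddle point between the two sides? Over the set, the three forming and breaking bonds have made 47% of their change in bond order on average, and the transition state is central.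

Does charge pile up on the ring carbons there? The calculation gives a charge of 0.15 e on C9 at the transition state and a charge of -0.15 e on C5.

Now we can ask how high the saddle point stands, and for that we fix our convention: energies are given in electronic energy at B3LYP-D3/TZVP in the gas phase, unless something else is named, and a barrier is counted from the reactant as the data set optimised it on its own. The saddle point and the energies, at B3LYP-D3/TZVP, come from the RGD1 data set, which assigned the saddle point to this reaction with a trained classifier and reports no path followed from it at a DFT level; ours, on the data set's geometries, are the bond orders and charges, at B3LYP-D3(BJ)/def2-SVP. The data set lists this step in the opposite direction: the side told here as the reactant is the one that it lists as the product, and the barrier told here is counted from the data set's own energies of the saddle point and of that side.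

For the climb, the calculation gives a barrier of 62.9 kcal/mol in electronic energy at B3LYP-D3/TZVP in the gas phase (above the reactant as the data set optimised it on its own). On that height: the blind forecast of 47.0 kcal/mol for the barrier in electronic energy at B3LYP-D3/TZVP in the gas phase (above the reactant as the data set optimised it on its own) was 15.9 kcal/mol too low. How do the two sides compare? The calculation gives a reaction energy of -6.1 kcal/mol in electronic energy at B3LYP-D3/TZVP in the gas phase (between the molecules of the two sides, each as the data set optimised it on its own). For the way back, from the open-chain aldehyde to the ring, the calculation gives a 69.0 kcal/mol reverse barrier in electronic energy at B3LYP-D3/TZVP in the gas phase (above the product as the data set optimised it on its own).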